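`C[N+:9](C)([CH2:3][C:6](C1CC1)=[CH2:1])[O-:5]`

Bonds to track: C1-O5 forms and C3-N9 breaks, in `C[N+:9](C)([CH2:3][C:6](C1CC1)=[CH2:1])[O-:5]>>C[N:9](C)[O:5][CH2:1][C:6](C1CC1)=[CH2:3]`. The step drawn here, read from left to right, is a [2,3]-Meisenheimer rearrangement of an allylic amine oxide.

Start with the reactant, `[CH2:1]=[C:6]([CH2:3][N+:9](C)(C)[O-:5])C1CC1`. N9 carries a formal positive charge and bears two methyl groups, O5 and the methylene carbon C3. O5 carries the formal negative charge and has no other partner. C3 is attached to C6, an alkene carbon that carries a cyclopropyl group and is double-bonded to the terminal methylene carbon C1. Note for later: the chain O5, N9, C3, C6, C1 has five atoms, and its two ends, O5 and C1, are the atoms that get bonded.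

In the product, `[CH2:3]=[C:6]([CH2:1][O:5][N:9](C)C)C1CC1`, the new C1-O5 bond turns C1 into a methylene carbon between O5 and C6. C1-C6 drops to a single bond, C6-C3 rises to a double bond, and C3 is now the terminal methylene carbon. N9 bears the two methyl groups and O5, and the formal charges are gone.

Electronic energies in the gas phase, barriers from the reactant at its lowest located minimum; both levels on geometries from B3LYP-D3(BJ)/def2-SVP. At B3LYP-D3(BJ)/def2-SVP this step's barrier is 13.1 kcal/mol, at B3LYP-D3(BJ)/def2-TZVP 15.9 kcal/mol: a move by +2.8 kcal/mol. That move has a median of +2.3 kcal/mol in its class (91 steps computed alike) and runs from +0.9 kcal/mol to +3.3 kcal/mol in eight of ten: this step lies inside that span. The barrier at B3LYP-D3(BJ)/def2-TZVP of a next step computed alike is estimated by its barrier at B3LYP-D3(BJ)/def2-SVP with the class's median added, give or take 1.4 kcal/mol: the sum lay that near in eight of ten or more of the steps counted. Left as they are, this step's two barriers are 2.8 kcal/mol apart; adding the median gives 15.4 kcal/mol and leaves 0.5 kcal/mol: within the allowance. This step is itself among the 91 steps counted. B3LYP-D3(BJ)/def2-TZVP puts this step's barrier too low: on the same geometries ωB97M-V/def2-TZVP gives 23.7 kcal/mol.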